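`COC(=O)C[N+:5](=[CH2:6])[O-:3].Cl[C:1]#[CH:2]`

What happens, bond by bond, when this nitrone meets this alkyne?

Begin with the ring of five atoms in which the bonds change: C6, N5, O3, C1 and C2, as drawn in `COC(=O)C[N+:5](=[CH2:6])[O-:3].Cl[C:1]#[CH:2]>>COC(=O)C[N:5]1[CH2:6][CH:2]=[C:1](Cl)[O:3]1`. As drawn, from left to right, this step is a 1,3-dipolar cycloaddition of a nitrone to an alkyne.

The nitrone `[CH2:6]=[N+:5]([O-:3])CC(=O)OC` brings three of these atoms. C6 is a methylene end, doubly bonded to N5. N5 carries the positive formal charge and is joined to O3, which carries the negative one. The ester arm hangs from N5 through a methylene carbon and takes part in none of the changes drawn. The alkyne `[CH:2]#[C:1]Cl` brings the other two atoms: C1 holds the chlorine, C2 holds the hydrogen, and a triple bond joins them.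

Now read across to `COC(=O)C[N:5]1[CH2:6][CH:2]=[C:1](Cl)[O:3]1`. Two bonds form, C6-C2 and O3-C1, and the ring closes. As drawn, C6 pairs with C2, the carbon with the hydrogen, and O3 pairs with C1, the carbon with the chlorine. C6-N5 drops to a single bond, and C2-C1 drops to a double bond. N5-O3 is drawn single on both sides. The chlorine stays on C1, and the formal charges are gone from the drawing.

With the atoms placed, two conventions come in. Unless something else is named, barriers are counted from the complex of the two partners and given in electronic energy, in the gas phase, at B3LYP-D3(BJ)/def2-SVP. Also, the bond orders are of Wiberg's kind, in the IAO basis.

Let us walk along the path, stopping at a few points. At each stop, look at the pairs C6 with C2 and O3 with C1, and at the energy. 4% into the stretch of the path in which the bonds change, the electronic energy at B3LYP-D3(BJ)/def2-SVP in the gas phase stands at 4.8 kcal/mol above the complex of the two partners; C6-C2 is 2.66 Å long (bond order 0.06), O3-C1 is 2.50 Å long (0.06).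

Where does the transition state lie? The transition state is reached at 36% of the stretch of the path in which the bonds change.

How high does the energy stand there? The calculation gives a barrier of 11.0 kcal/mol at B3LYP-D3(BJ)/def2-SVP in the gas phase, in electronic energy, above the complex of the two partners. Beside it stands a barrier of 13.6 kcal/mol at ωB97M-V/def2-TZVP//B3LYP-D3(BJ)/def2-SVP in the gas phase, in electronic energy, above the complex of the two partners.

Is that position early or late? Early or late is judged here by the bond orders: on average the two forming bonds have come 27% of their way at the transition state (early under 40%, late over 60%), which makes it early; the place on the way, in per cent of the stretch, is a second measure. The path runs in one stage.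

Now turn to C6-C2 and O3-C1 once more, at our final stop. 99% into the stretch of the path in which the bonds change, the electronic energy at B3LYP-D3(BJ)/def2-SVP in the gas phase stands at 45.5 kcal/mol below the complex of the two partners; C6-C2 is 1.58 Å long (bond order 0.97), O3-C1 is 1.46 Å long (0.96). At 99% of that stretch the path is not yet at its end: the energy there lies 7.7 kcal/mol above the minimum at the product end of the path. The step has a reaction energy of -53.2 kcal/mol at B3LYP-D3(BJ)/def2-SVP in the gas phase, in electronic energy, between the minima at the two ends of the path.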